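`[H]/[N:3]=[C:6](\C(C)C)[CH2:9][C:4](N)=O`

To be made, C4-N3; to be broken, C9-C4: what does that take in the step `[H]/[N:3]=[C:6](\C(C)C)[CH2:9][C:4](N)=O>>CC(C)[C:6]([NH:3][C:4](N)=O)=[CH2:9]`, and what barrier does it carry?

The steps of its class are taken from two public data sets and computed anew: those in which the same pattern of bonds between the same elements forms, breaks and changes in order.

The reactant is an imine and a primary amide in one open chain. N3 is the imine nitrogen: it carries one hydrogen and is double-bonded to C6. C6 carries an isopropyl group and is joined on its other side to C9, a methylene carbon with two hydrogens. C9 in turn is bonded to C4, the carbonyl carbon of the amide, and C4 bears the carbonyl oxygen and an amino group. Four atoms take part, in the chain N3, C6, C9, C4, and N3 and C4 are the two ends of that chain. The carbamoyl group on C9, which is C4 with its oxygen and its amino group, is the unit that changes partner: C9-C4 breaks and C4-N3 forms. The other two bonds of the chain change their order: C6-N3 drops to a single bond and C9-C6 rises to a double bond. The isopropyl group stays on C6, the hydrogen stays on N3, and the two hydrogens stay on C9. At the saddle point the reacting atoms form a ring of four atoms: N3, C6, C9 and C4. The product is a urea: C4 now bears two nitrogens, its amino group and N3, and C9 is a terminal methylene, double-bonded to C6.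

Both barriers are electronic energies in the gas phase, counted from the minimum at the reactant end of the path, on geometries from B3LYP-D3(BJ)/def2-SVP. Between M06-2X/def2-TZVP and ωB97M-V/def2-TZVP this step's barrier moves by -0.5 kcal/mol: from 62.4 kcal/mol to 61.9 kcal/mol. For that change the class's median is -0.1 kcal/mol over 282 steps computed alike; eight of ten lie between -0.8 kcal/mol and +1.0 kcal/mol; this step lies inside that span. The class's median move, -0.1 kcal/mol, is small: what counts on a next step of this class computed alike is the allowance: the barrier at M06-2X/def2-TZVP with the median added came within 1.1 kcal/mol of the barrier at ωB97M-V/def2-TZVP in eight of ten or more of these steps. On this step itself 62.4 kcal/mol with the median added gives 62.3 kcal/mol, 0.4 kcal/mol from the 61.9 kcal/mol at ωB97M-V/def2-TZVP: within that allowance; taken as it is, the barrier at M06-2X/def2-TZVP misses that at ωB97M-V/def2-TZVP by 0.5 kcal/mol; this step is one of the 282 steps counted.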